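What has to be known first is what sits at the reacting atoms, and the drawing tells that: `c1cc2n[c:7](c(nc2cc1)-c1c(n(C(C)C)c2ccc(OC)cc21)/C=C/C(OCC)=O)[Cl:5].c1cn[n-:2]c1>>O(CC)C(=O)/C=C/c1n(c2ccc(OC)cc2c1-c1[c:7](-[n:2]2nccc2)nc2ccccc2n1)C(C)C.[Cl-:5]`. C7 carries Cl5. On one side of C7 stands a ring nitrogen, and on the other stands a ring carbon that bears the indole unit. The pyrazolide carries its negative charge on N2, and N2 is bonded to a second ring nitrogen. Two bonds change: C7-N2 forms and C7-Cl5 breaks.

The change drawn is an attack by an anion on an aromatic carbon that carries a halogen.

What can be reasoned before any number is at hand? The forecaster mistakenly reasoned that the ring nitrogens could share the incoming negative charge, though only the one next to C7 can take it by resonance. The forecaster judged the pyrazolide to be a delocalised anion and a fairly mild nucleophile. The forecaster expected chloride to be a good leaving group. Its departure should accompany the attack closely. The forecaster expected a small penalty from the neighbouring indole unit. The forecaster thought the anion would first be stabilised by contacts with the substrate, so the barrier should be real. At the transition state the forecaster expected C7-N2 to be well formed but long. The forecaster expected C7-Cl5 to be moderately stretched there.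

None of that can be trusted until the geometry of the saddle point is known. The optimised structure has 2.01 Å for C7-N2 and 1.77 Å for C7-Cl5 in the transition state. On the nitrogen side, the guess of 1.90 Å for C7-N2 ended up 0.11 Å too short. The guess of 2.00 Å for C7-Cl5 proved 0.23 Å too long.

Against what should those lengths be read? The computation gives C7-Cl5 measuring 1.73 Å at the path's reactant end and a C7-N2 distance of 1.42 Å at the product end.

What bonding do the lengths at the transition state stand for? The charges and the Wiberg bond orders were taken from GFN2-xTB. The saddle point carries a C7-N2 bond order of 0.35 at the transition state and a C7-Cl5 bond order of 0.92.

Which partner supplies the electrons? The pyrazolide has given up charge at the transition state, and the substrate has taken up charge at the transition state.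

What is the barrier, then? Both geometries and energies were obtained with the neural network potential OrbMol v2. Energies are gas-phase electronic energy, counted from the partners' complex, if nothing else is said. For this step the computation shows a barrier that comes to 5.4 kcal/mol. The blind guess of 11.0 kcal/mol for the barrier proved 5.6 kcal/mol too high. The barrier is that of one starting conformer.

One question remains: where does the step end? The calculation gives a -31.4 kcal/mol reaction energy from the first minimum to the last, with the products still together as one complex. The potential mimics ωB97M-V with def2-TZVPD. To agree with DFT on steps of this kind, the energy of the saddle point was lowered by three tenths of a kcal/mol.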